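`C[c:7]1[n:4][cH:11][cH:9][n:6][n:1]1.O=C/[CH:5]=[CH:3]/C(F)(F)F>>C[C@@:7]12[N:4]=[CH:11][C@@H:9]([N:6]=[N:1]1)[C@H:5](C=O)[C@H:3]2C(F)(F)F`

`C[c:7]1[n:4][cH:11][cH:9][n:6][n:1]1.CC/[CH:3]=[CH:5]/C=O>>CC[C@H:3]1[C@:7]2(C)[N:4]=[CH:11][C@@H:9]([N:6]=[N:1]2)[C@@H:5]1C=O`

One class holds both reactions shown: taken from left to right as drawn, either one is a Diels-Alder reaction of an azine with an alkene or allene.

The single change between the two structures is the group on C3: the trifluoromethyl member carries a trifluoromethyl group there, the ethyl member an ethyl group. On the left-hand side of each reaction stand two molecules. One is the same azine in both members, a six-membered ring of three nitrogen atoms and three carbon atoms, with the ring atoms in the order C7, N4, C11, C9, N6, N1 and a methyl group on C7. The other is an alkene with the double bond C3-C5 and a carbonyl group on C5. On the right-hand side of each reaction stands one bicyclic molecule with C7 and C9 as its bridgehead atoms, linked by three bridges of two atoms each: N1 and N6, N4 and C11, C3 and C5. The right-hand side has two bonds that the left-hand side has not: C7-C3 forms and C9-C5 forms. No bond is gone outright. C3-C5 drops to a single bond. N1-N6 rises to a double bond and N4-C11 rises to a double bond. C7-N1, N6-C9, C7-N4 and C11-C9 each drop to a single bond. The changed group stands on C3 on both sides, an atom whose bonds change: on the left-hand side at one end of the double bond, on the right-hand side on the carbon joined to C7 by the new bond.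

The reaction energies compared are electronic ones, for the gas phase; at neither level is a structure relaxed again: reactants and products stand as optimised at B3LYP-D3(BJ)/def2-SVP; for both members the reaction energy is taken between the separate, relaxed molecules of the two sides, right-hand side less left-hand side; lower means further towards the negative; at 1.0 kcal/mol or less apart, two reaction energies are too close to call. At M06-2X/def2-TZVP the reaction energy of the trifluoromethyl member is -13.9 kcal/mol and that of the ethyl member -10.6 kcal/mol; the trifluoromethyl member's reaction energy is the lower of the two, by 3.3 kcal/mol. For the reaction energy at ωB97M-V/def2-TZVP the calculation returns -17.0 kcal/mol for the trifluoromethyl member and -13.8 kcal/mol for the ethyl member; the difference comes to 3.2 kcal/mol, and the lower value belongs to the trifluoromethyl member. On paper, the ethyl member's reaction forwards and the trifluoromethyl member's backwards add up to an exchange, whose energy is the ethyl member's reaction energy less the trifluoromethyl member's. As the level changes, the trifluoromethyl member's reaction energy shifts by -3.1 kcal/mol, the ethyl member's by -3.2 kcal/mol; the difference was +3.3 kcal/mol and becomes +3.2 kcal/mol: a change of 0.1 kcal/mol. For this class the count runs over 319 pairs, which draw on 277 reactions: this change of level shifts a reaction energy by 2.9 kcal/mol and the difference within a pair by 0.3 kcal/mol, median sizes; in eight pairs out of ten the difference changes by at most 0.7 kcal/mol; ranking is possible at M06-2X/def2-TZVP for 234 pairs: at ωB97M-V/def2-TZVP the ranking comes out the same in 206, opposite in none, too close to call in 28; this pair is one of the pairs counted for the class. If a pair is a new one of this class, take the difference as it stands at M06-2X/def2-TZVP and use that value at ωB97M-V/def2-TZVP: eight pairs out of ten stay within 0.7 kcal/mol; in 206 of the 234 ranked pairs the lower member stays the same; a difference changes by 0.3 kcal/mol in the median, a reaction energy on its own shifts by 2.9 kcal/mol: at least twice as much; the counts compare one setting with the other and give no verdict on either level. In this pair the difference changes by 0.1 kcal/mol, within the rule's 0.7 kcal/mol; and the trifluoromethyl member keeps the lower reaction energy from M06-2X/def2-TZVP to ωB97M-V/def2-TZVP.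

How often such an estimate holds was counted on some computed cases of the class; for further cases it may hold less often.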